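`Fc1cccc([C:8]#[N+:1][S-:7])c1.CC(C)(C)[C:2]#[CH:6]`

Start with what hangs on the reacting atoms. C8 carries a phenyl ring with a fluorine at the meta position, and C2 carries a tert-butyl group. C6 carries one hydrogen, and N1 and S7 carry no substituent.

The first molecule is `Fc1cccc([C:8]#[N+:1][S-:7])c1`. Its aryl ring is joined to C8, C8 is triple-bonded to N1, and N1 is joined to S7 at the end of a short three-atom chain. As drawn, N1 holds a formal positive charge and S7 a formal negative one. The second molecule is `CC(C)(C)[C:2]#[CH:6]`, a small hydrocarbon with a triple bond between C2 and C6 at the end of the molecule. The tert-butyl group sits on the inner carbon C2, and the hydrogen sits on the end carbon C6.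

The whole change is `Fc1cccc([C:8]#[N+:1][S-:7])c1.CC(C)(C)[C:2]#[CH:6]>>CC(C)(C)[c:2]1[c:8](-c2cccc(F)c2)[n:1][s:7][cH:6]1`. The ends of the chain meet the two carbons of the triple bond: C8-C2 forms, joining the aryl-bearing carbon to the carbon with the tert-butyl group, and S7-C6 forms, joining the sulfur to the end carbon. C8-N1 and C2-C6, each triple as drawn, end up as bonds of the new ring. The formal charges on N1 and S7 are gone from the drawn product.

The product is `CC(C)(C)[c:2]1[cH:6][s:7][n:1][c:8]1-c1cccc(F)c1`, an isothiazole, which is a five-membered ring of three carbons, one nitrogen and one sulfur. Going round it, the atoms run S7, N1, C8, C2, C6 and back to S7. The fluorinated aryl ring stays on C8, which is bonded to N1. The tert-butyl group stays on C2, on the neighbouring ring carbon. The hydrogen stays on C6, which is bonded to S7.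

A card of this reaction's class is counted over 59 reactions that we have computed ourselves, each with a path that joins its two ends; each is, as drawn, a 1,3-dipolar cycloaddition of a nitrile sulfide to an alkyne; all of them are computed here along the path that bonds the substituted carbon of the alkyne to the carbon end of the dipole, and vary in the group on the nitrile sulfide's carbon and in the group on the triple bond; of this reaction the same holds, and the card was counted without it. At ωB97M-V/def2-TZVP//B3LYP-D3(BJ)/def2-SVP in the gas phase, all energies are electronic; a barrier counts from the separated molecules. The card's barriers have a median of 6.8 kcal/mol, which is the card's estimate for this reaction; eight of ten lie between 5.0 kcal/mol and 13.3 kcal/mol. With each member left out in turn, the median of the others misses its barrier by 3.2 kcal/mol on the mean and comes within two kcal/mol for 37% of them. This reaction's calculated barrier is 15.6 kcal/mol. That lies over the upper end of the span of the card's middle eight tenths. The estimate missed by 8.8 kcal/mol, too low; that is larger than the card's mean error of 3.2 kcal/mol. At the saddle point, C8-C2 measures 2.31 Å to 2.45 Å in eight of ten of the card's reactions; the estimate, their median, is 2.40 Å, the calculated length 2.46 Å, 0.06 Å apart; S7-C6 measures 2.55 Å to 2.75 Å in eight of ten of the card's reactions; the estimate, their median, is 2.65 Å, the calculated length 2.58 Å, 0.07 Å apart. S7-C6 is the longer of the two forming bonds in the card's estimate and in the calculation alike. Judged by how far the bond changes have come, the transition state is early.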